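`[CH3:5][OH:9].CC(=O)N(C)C(C)(C)[CH:3]=[O:6]>>[CH2:5]=[O:9].CC(=O)N(C)C(C)(C)[CH2:3][OH:6]`

`[CH3:5][OH:9].CC(C)(c1ccccn1)[CH:3]=[O:6]>>[CH2:5]=[O:9].CC(C)(c1ccccn1)[CH2:3][OH:6]`

Taken from left to right as drawn, the one reaction is an uncatalysed transfer of two hydrogens from an alcohol to a carbonyl group and so is the other.

Same in both: the left-hand side holds the one-carbon alcohol, with H5 on C5 and H9 on O9, and the right-hand side holds the one-carbon aldehyde, with C5 double-bonded to O9. The other molecule on the left is an aldehyde in each member, with C3 double-bonded to O6 and C3 attached to a quaternary carbon. On the right stands the primary alcohol, with the former H5 on C3 and the former H9 on O6. The right-hand side has two bonds that the left-hand side has not, H5-C3 and H9-O6; H5-C5 and O9-H9 are gone. C5-O9 rises to a double bond and C3-O6 drops to a single bond. The one group that differs hangs on the quaternary carbon. In the acetyl(methyl)amino member it is the acetyl(methyl)amino group, attached through its nitrogen; in the 2-pyridyl member it is the 2-pyridyl group, attached through the ring carbon next to the ring nitrogen. On both sides of each reaction, the group sits on the carbon next to C3, and its own bonds are the same on the left and on the right.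

Reaction energies are ranked with their signs, the more negative being the lower, and not ranked at 1.0 kcal/mol or less apart; both reaction energies are defined alike: the difference between the separate, relaxed molecules of the two sides, with the left-hand side subtracted; reactants and products keep their gas-phase structures, and the solvent model is applied to these in a single-point calculation; the four reaction energies are electronic energies, computed at B3LYP-D3(BJ)/def2-SVP.

The reaction energies in the gas phase are 3.5 kcal/mol (the acetyl(methyl)amino member) and 0.4 kcal/mol (the 2-pyridyl member), so that the 2-pyridyl member lies 3.1 kcal/mol lower.

The acetyl(methyl)amino member has a reaction energy of 5.0 kcal/mol in a conductor-like polarizable continuum model of toluene, the 2-pyridyl member one of 0.9 kcal/mol, so that the 2-pyridyl member lies 4.1 kcal/mol lower.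

The difference, the 2-pyridyl member's reaction energy less the acetyl(methyl)amino member's, is what a formal exchange would cost or give: the 2-pyridyl member's reaction forwards together with the acetyl(methyl)amino member's backwards.

Between the gas phase and the conductor-like model of toluene the shifts in reaction energy are +1.5 kcal/mol for the acetyl(methyl)amino member, +0.5 kcal/mol for the 2-pyridyl member; the difference between the two changes by 1.0 kcal/mol, from -3.1 kcal/mol to -4.1 kcal/mol.

For 242 pairs from 215 reactions of the class, a pair's difference changes by a median of 0.3 kcal/mol, against 0.5 kcal/mol for a reaction energy alone, both as sizes; in eight pairs out of ten the change is 0.6 kcal/mol or less; of 153 pairs with a lower member in the gas phase, that member is still the lower in the conductor-like model of toluene in 146, the other one in none, and the call is too close in 7; this pair was itself counted.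

If a further pair from the class is to be judged, take the difference as it stands in the gas phase and use that value in the conductor-like model of toluene: eight pairs out of ten stay within 0.6 kcal/mol; the lower member stays the lower in 146 of 153 pairs that can be ranked; single reaction energies are shifted more, but less than twice as much: 0.5 kcal/mol against 0.3 kcal/mol in the median; the accuracy of the continuum model is not what these counts test.

Carried over unchanged, this pair's difference would be off by 1.0 kcal/mol, outside the 0.6 kcal/mol allowed; in the gas phase as in the conductor-like model of toluene, the lower reaction energy belongs to the 2-pyridyl member.

How often such an estimate holds was counted on some computed cases of the class; for further cases it may hold less often.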